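`C/[N:2]=[CH:8]/C.C#[C:1][NH:7]C`

How far, and which way, is the barrier of this step corrected, and what margin do I keep on a further step of this class?

Let us begin with the ring of four atoms at the saddle point, C1, N2, C8 and N7, in which the bonds change. The reaction as drawn is `C/[N:2]=[CH:8]/C.C#[C:1][NH:7]C>>C#[C:1][N:2](C)[C@H:8](C)[NH:7]C`. This step is classed by the bonds that change in it: two carbon-nitrogen bonds form, a carbon-nitrogen bond breaks and a carbon-nitrogen double bond becomes a single bond; the other members are steps that start from two molecules, taken from a public data set and computed anew, that share this pattern. The class takes in which changing bonds share an atom and leaves out all else in a structure; in size the members go up to 10 non-hydrogen atoms.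

One molecule is an imine. Its nitrogen, N2, carries a methyl group and is doubly bonded to C8, and C8 carries one hydrogen and a second methyl group. The other molecule is an ynamine, a terminal alkyne whose inner carbon, C1, is bonded to the amine nitrogen N7. Besides C1, N7 carries one hydrogen and a methyl group.

In this one step, N7-C1 breaks, N7-C8 forms, C1-N2 forms, and C8-N2 drops to a single bond. In the product, C1, the inner carbon of the ethynyl group, bears N2 in place of N7. N2 now bears that ethynyl group, its methyl group and C8. C8 bears N2, N7, its hydrogen and its methyl group, and it is a stereocentre, drawn with one configuration. N7 bears C8, its hydrogen and its methyl group.

One level throughout, B3LYP-D3(BJ)/def2-SVP, geometries and harmonic frequencies included; 298.15 K, ideal gases at 1 atm each; in this class two molecules meet at the saddle point; each barrier is taken from the separated molecules. From electronic to Gibbs free energy a barrier adds three changes: zero-point energy, thermal enthalpy, and entropy times minus the temperature. This step's barrier is 47.1 kcal/mol in electronic energy and 61.0 kcal/mol in free energy: a correction of +13.9 kcal/mol. By itself the entropy term is +13.6 kcal/mol: two molecules that moved freely are one unit at the saddle point, and that motion is now vibration. In the 102 steps counted for this class the median correction is +13.9 kcal/mol, four in five from +12.0 kcal/mol to +15.1 kcal/mol; this step's correction lies inside that range. An estimate for a further step of the class: its electronic barrier and 13.9 kcal/mol on top, give or take 1.9 kcal/mol; at least four counted steps in five bear that out. Here: 47.1 kcal/mol plus 13.9 kcal/mol makes 61.0 kcal/mol, against 61.0 kcal/mol computed: 0.0 kcal/mol apart, inside the margin. B3LYP-D3(BJ)/def2-SVP puts this step's electronic barrier too low: on the same geometries ωB97M-V/def2-TZVP gives 54.6 kcal/mol.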